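Exam question: what are the two molecules of the step `C[C:4]1(C)[CH:5]=[CH:8][CH:6]=[C:7](c2ccc([N+](=O)[O-])cc2)[S:9]1>>C[C:4](C)=[CH:5]/[CH:8]=[CH:6]\[C:7](c1ccc([N+](=O)[O-])cc1)=[S:9]`, which bonds are gone on the product side, and which are new there?

The saturated ring carbon C4 carries two methyl groups; S9 is bonded to it and to C7, which carries a para-nitrophenyl group. C5, C8 and C6 each carry one hydrogen atom. As drawn, from left to right, this step is a six-electron ring opening of a 2H-thiopyran, in which the bond from sulfur to the saturated ring carbon breaks, to an open-chain thiocarbonyl compound with a cis middle double bond.

The reactant is a six-membered ring holding one sulfur atom and five carbon atoms. In this ring C5-C8 and C6-C7 are drawn as double bonds, while S9-C4, S9-C7, C4-C5 and C8-C6 are drawn as single bonds. The product holds the same atoms in an open chain, with C4 at one end of its backbone and S9 at the other. S9-C4 breaks. No new link appears between atoms that were unbonded in the reactant; what is new on the product side is double bonds between atoms already bonded. S9-C7 rises to a double bond, which gives the thiocarbonyl group, and on the product side S9 is bonded to C7 alone. C4-C5 rises to a double bond, and this carbon-carbon double bond bears the two methyl groups at C4. C8-C6 rises to a double bond. C5-C8 drops to a single bond, and C6-C7 drops to a single bond.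

The class is one in which one molecule becomes another; the level is B3LYP-D3(BJ)/def2-SVP in the gas phase, for geometries and harmonic frequencies too; a reaction energy here is the product side's energy less the reactant side's, taken between the reactant and the product, each at its lowest located minimum. The correction of this step is -0.8 kcal/mol: its reaction energy is 12.7 kcal/mol in electronic energy and 11.9 kcal/mol with zero-point energy. Every vibration keeps some energy even at absolute zero, its zero-point energy; no molecule is gained or lost here, so the correction reflects stiffer or softer vibrations, not more or fewer of them. Across all classes, over 14,077 computed steps in which one molecule becomes another (none larger than 26 non-hydrogen atoms), 0.0 kcal/mol is the median correction, and from -0.9 kcal/mol to +1.8 kcal/mol lie four in five; where no class is known, nothing is added to the electronic reaction energy; keep a margin of 1.8 kcal/mol. -1.0 kcal/mol is the median correction of 290 counted steps of this one class; four in five of them lie from -1.2 kcal/mol to -0.8 kcal/mol; the step told here stands at the upper end of that range. On a further step of the class the estimate of the reaction energy with zero-point energy is its electronic reaction energy less 1.0 kcal/mol, give or take 0.2 kcal/mol, as far as that range reaches from the median; what the margin covers is the correction's spread, not the error of a reaction energy. This step by the coarser rule: 12.7 kcal/mol unchanged, against 11.9 kcal/mol from the calculation, a gap of 0.8 kcal/mol, inside that rule's margin of 1.8 kcal/mol. The class's rule yields 12.7 kcal/mol less 1.0 kcal/mol, that is 11.7 kcal/mol, and leaves 0.2 kcal/mol to the computed 11.9 kcal/mol: inside the class's margin of 0.2 kcal/mol; on this step the class's rule is the closer of the two.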